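`CC(C)/[CH:7]=[S+:2]/[O-:3].CC/[CH:9]=[CH:4]\C>>CC[C@H:9]1[O:3][S:2][C@H:7](C(C)C)[C@H:4]1C`

`CC(C)/[CH:7]=[S+:2]/[O-:3].C/[CH:4]=[CH:9]\c1ccoc1>>CC(C)[C@@H:7]1[S:2][O:3][C@@H:9](c2ccoc2)[C@H:4]1C`

One class holds both reactions shown: taken from left to right as drawn, either one is a 1,3-dipolar cycloaddition of a sulfine (a thiocarbonyl oxide) to an alkene.

One thing differs between the two drawings: the ethyl member has an ethyl group on C9, and the 3-furyl member has a 3-furyl group there. Left-hand side, in both: the sulfine, with C7 doubly bonded to S2 and with O3 on S2, plus the alkene with its double bond C4-C9. S2 carries a formal plus charge and O3 a formal minus charge. Right-hand side, in both: one neutral molecule, with a ring of five atoms running C9, O3, S2, C7, C4 and back to C9. New on the right: C7-C4 forms and O3-C9 forms. Gone from the left: the two double bonds. C7-S2 drops to a single bond, and C4-C9 drops to a single bond. No bond breaks outright. Note for later: the changed group sits directly on C9, an atom whose bonds change, on the left as an alkene carbon, on the right as the ring carbon bonded to O3 and C4. The ethyl group joins C9 through its methylene carbon, the 3-furyl group through a ring carbon, with its own ring oxygen further off.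

One definition serves both members: right-hand side less left-hand side, taken between the separate, relaxed molecules of the two sides; the level B3LYP-D3(BJ)/def2-SVP and electronic energy are common to the four reaction energies; the four numbers rest on the structures optimised in the gas phase; lower means further towards the negative; at 1.0 kcal/mol or less apart, two reaction energies are too close to call.

The ethyl member's reaction energy in the gas phase amounts to -46.1 kcal/mol, the 3-furyl member's to -42.0 kcal/mol; the two differ by 4.1 kcal/mol, with the ethyl member the lower.

In a conductor-like polarizable continuum model of toluene the reaction energy of the ethyl member is -44.6 kcal/mol and that of the 3-furyl member -40.2 kcal/mol: a difference of 4.4 kcal/mol, and the ethyl member lies lower.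

Run the 3-furyl member's reaction forwards and the ethyl member's backwards, on paper: the energy of that exchange is the 3-furyl member's reaction energy less the ethyl member's.

The shifts from the gas phase to the conductor-like model of toluene are +1.5 kcal/mol (the ethyl member) and +1.8 kcal/mol (the 3-furyl member); the difference was +4.1 kcal/mol and becomes +4.4 kcal/mol: a change of 0.3 kcal/mol.

From 376 reactions of this class 480 pairs were formed and counted: by size, reaction energies shift by 1.8 kcal/mol in the median and differences change by 0.3 kcal/mol; eight in ten differences change by no more than 0.5 kcal/mol; 374 pairs can be ranked in the gas phase, and in the conductor-like model of toluene the ranking is unchanged in 364, reversed in none and lost, as too close, in 10; this pair was itself counted.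

If a further pair from the class is to be judged, no correction is applied: the difference in the gas phase is taken over in the conductor-like model of toluene, and eight times out of ten that misses by 0.5 kcal/mol or less; in 364 of the 374 ranked pairs the lower member stays the same; single reaction energies are shifted at least twice as much, 1.8 kcal/mol against 0.3 kcal/mol in the median; what is measured is the change of medium, not the error of the continuum model.

In this pair the difference changes by 0.3 kcal/mol, within the rule's 0.5 kcal/mol; and the ethyl member keeps the lower reaction energy from the gas phase to the conductor-like model of toluene.

How often such an estimate holds was counted on some computed cases of the class; for further cases it may hold less often.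

The def2-SVP basis is too small for the bonds of oxidised sulfur. On the same geometries the more reliable ωB97M-V/def2-TZVP gives gas-phase reaction energies of -37.3 kcal/mol for the ethyl member and -34.2 kcal/mol for the 3-furyl member.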